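I start with the drawing: `Br[C:3]([CH:2]=[CH2:8])=[CH2:4].CCC(=O)[C:7](C)=[CH2:1]>>CCC(=O)[C@@:7]1(C)[CH2:8][CH:2]=[C:3](Br)[CH2:4][CH2:1]1`. Bromine sits on C3, an inner carbon of the diene chain. C8 and C4 are bare methylene ends, and C2 carries one hydrogen. On the other molecule, C7 bears a methyl group and a propanoyl group, and C1 is a bare methylene end.

As drawn, from left to right, this step is a Diels-Alder reaction.

I commit to the bond changes now. Two bonds form: C8-C7 and C4-C1. The product ring has six atoms. C2-C3 rises to a double bond. C8-C2, C3-C4 and C7-C1 each drop to a single bond. C7 ends up with four carbon neighbours. Bromine stays on C3. At the transition state the reacting atoms form a ring of six atoms, in the endo arrangement, with the ketone's carbonyl group s-cis to the C7-C1 double bond.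

How high should the climb be? I take the blind forecast first. The forecaster reasoned that the ketone would lower the empty orbital energy of the alkene. It thought the step should be moderately facile. The forecaster argued that making a quaternary carbon at C7 would raise the barrier. It expected a barrier somewhat above that of a simple enone partner. Two sigma bonds in place of two pi bonds should make the step strongly downhill. The forecaster reasoned that the quaternary carbon and the lost conjugation at the ketone would trim that gain. It expected a reaction energy a little weaker than for the unsubstituted parent.

Now I need an energy. I fix the reading first: unless the sentence names something else, read every energy as electronic energy at ωB97M-V/def2-TZVP on geometries from B3LYP-D3(BJ)/def2-SVP in the gas phase and every barrier as measured from the separated molecules. The calculation gives an 18.6 kcal/mol barrier above the separated molecules, in electronic energy at ωB97M-V/def2-TZVP//B3LYP-D3(BJ)/def2-SVP in the gas phase. The blind forecast of 21.0 kcal/mol for the barrier in electronic energy above the separated molecules at ωB97M-V/def2-TZVP//B3LYP-D3(BJ)/def2-SVP in the gas phase came out 2.4 kcal/mol too high.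

The saddle point stays the same from here on. Only the kind of energy changes. Zero-point energy is the vibrational energy that a molecule keeps even in its lowest state. With that term in place, the saddle point stands at a 20.2 kcal/mol barrier above the separated molecules, in electronic energy with zero-point energy at ωB97M-V/def2-TZVP//B3LYP-D3(BJ)/def2-SVP in the gas phase. Enthalpy comes next, with a 19.5 kcal/mol barrier above the separated molecules, in enthalpy at ωB97M-V/def2-TZVP//B3LYP-D3(BJ)/def2-SVP in the gas phase.

Then I turn to free energy. The harmonic treatment yields a 33.5 kcal/mol barrier above the separated molecules, in free energy (harmonic, 1 atm) at ωB97M-V/def2-TZVP//B3LYP-D3(BJ)/def2-SVP in the gas phase. At B3LYP-D3(BJ)/def2-SVP in the gas phase, free energy (harmonic, 1 atm) in place of electronic energy raises the barrier, counted from the separated molecules, by 14.9 kcal/mol. Treating the low modes after Grimme brings a 34.2 kcal/mol barrier above the separated molecules, in free energy (low modes after Grimme, 1 atm) at ωB97M-V/def2-TZVP//B3LYP-D3(BJ)/def2-SVP in the gas phase.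

The standard state is the last thing I change. The harmonic treatment now gives a 31.6 kcal/mol barrier above the separated molecules, in free energy (harmonic, 1 M) at ωB97M-V/def2-TZVP//B3LYP-D3(BJ)/def2-SVP in the gas phase. With the low modes after Grimme I land on a 32.3 kcal/mol barrier above the separated molecules, in free energy (low modes after Grimme, 1 M) at ωB97M-V/def2-TZVP//B3LYP-D3(BJ)/def2-SVP in the gas phase.

Where does the step lead? The path ends at a -33.9 kcal/mol reaction energy between the minima at the two ends of the path, in electronic energy at B3LYP-D3(BJ)/def2-SVP in the gas phase. The same two minima carry a -36.7 kcal/mol reaction energy between the minima at the two ends of the path, in electronic energy at ωB97M-V/def2-TZVP//B3LYP-D3(BJ)/def2-SVP in the gas phase. The relaxed molecules yield a -46.6 kcal/mol reaction energy between the separate, relaxed molecules of the two sides, in electronic energy at ωB97M-V/def2-TZVP//B3LYP-D3(BJ)/def2-SVP in the gas phase. The blind forecast of -31.0 kcal/mol for the reaction energy in electronic energy between the separate, relaxed molecules of the two sides at ωB97M-V/def2-TZVP//B3LYP-D3(BJ)/def2-SVP in the gas phase came out 15.6 kcal/mol too high.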